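Question: for the loss of methane from `C=C(C)NNN`, how high is the barrier at each of the levels applied to one set of optimised geometries?

Answer. Begin with the drawn structures, written with labels as `C=[C:9]([NH:3][NH:7]N)[CH3:2]>>[CH4:2].C=[C-:9]/[NH+:3]=[N:7]/N`. C9 is an alkene carbon that carries three things: a terminal methylene group, the methyl carbon C2, and the nitrogen N3. N3 bears one hydrogen and is joined to N7. N7 bears the hydrogen H7 and a terminal amino group. The methyl group and H7 are thus separated by the chain C9, N3, N7.

The products are methane, `[CH4:2]`, and the fragment `C=[C-:9]/[NH+:3]=[N:7]/N`. To arrive there, C2-C9 breaks and N7-H7 breaks, while C2-H7 forms. One bond forms and two break. In the product as drawn, C9 has a formal negative charge, N3 a formal positive charge, and N3-N7 rises to a double bond. At the saddle point the reacting atoms C2, C9, N3, N7 and H7 form a ring of five atoms.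

The saddle point and the minima on both sides of it were optimised at B3LYP-D3(BJ)/def2-SVP in the gas phase. Every other level enters as a single point on those geometries. Two questions are open. What does the change from the level of the geometries to each other level do to the barrier? And how high is the barrier at each of them?

The convention comes before any energy: what follows is electronic energy at B3LYP-D3(BJ)/def2-SVP in the gas phase wherever nothing else is named, with each barrier counted from the minimum at the reactant end of the path.

The shifts come next, starting with the level that keeps the basis set of the geometries. According to the calculation, in electronic energy in the gas phase, the change from B3LYP-D3(BJ)/def2-SVP to B3LYP/def2-SVP//B3LYP-D3(BJ)/def2-SVP moves the barrier, counted from the minimum at the reactant end of the path, by 0.6 kcal/mol, which counts as about the same. Next comes the first of the two levels with the other basis set: in electronic energy in the gas phase, the change from B3LYP-D3(BJ)/def2-SVP to M06-2X/def2-TZVP//B3LYP-D3(BJ)/def2-SVP raises the barrier, counted from the minimum at the reactant end of the path, by 6.6 kcal/mol. For the remaining level, in electronic energy in the gas phase, the change from B3LYP-D3(BJ)/def2-SVP to ωB97M-V/def2-TZVP//B3LYP-D3(BJ)/def2-SVP raises the barrier, counted from the minimum at the reactant end of the path, by 6.4 kcal/mol.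

Now the barriers themselves, in the same order of levels. For this methane loss, on the geometries optimised at B3LYP-D3(BJ)/def2-SVP, the saddle point's and those of the minima on both sides, the barrier in electronic energy above the minimum at the reactant end of the path in the gas phase comes to 87.6 kcal/mol at B3LYP-D3(BJ)/def2-SVP, 87.0 kcal/mol at B3LYP/def2-SVP, 94.2 kcal/mol at M06-2X/def2-TZVP and 94.0 kcal/mol at ωB97M-V/def2-TZVP.

What does the step cost between its two end minima? At the level of the geometries the computed result is a reaction energy in electronic energy between the minima at the two ends of the path at B3LYP-D3(BJ)/def2-SVP in the gas phase that comes to 53.4 kcal/mol. The single points on the same minima then yield a reaction energy in electronic energy between the minima at the two ends of the path at B3LYP/def2-SVP//B3LYP-D3(BJ)/def2-SVP in the gas phase that comes to 50.9 kcal/mol. The third level in the order has a reaction energy in electronic energy between the minima at the two ends of the path at M06-2X/def2-TZVP//B3LYP-D3(BJ)/def2-SVP in the gas phase that comes to 59.1 kcal/mol. The series closes with a reaction energy in electronic energy between the minima at the two ends of the path at ωB97M-V/def2-TZVP//B3LYP-D3(BJ)/def2-SVP in the gas phase that comes to 58.5 kcal/mol.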